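Let us start with what is drawn on the board. The first molecule, `CC(=O)[C:3]#[N+:7][O-:4]`, has an acetyl group sitting directly on C3, and C3 is joined to N7, which bears the formal positive charge, with the negatively charged O4 at the end. The second, `[CH:6]#[C:9]c1ccc(F)cc1`, is a terminal alkyne: C6 carries only a hydrogen, while C9 bears the para-fluorophenyl ring. To reach `CC(=O)[c:3]1[cH:6][c:9](-c2ccc(F)cc2)[o:4][n:7]1`, C3-C6 forms and O4-C9 forms, and at the saddle point the reacting atoms make a ring of five.

How high is the climb, judged from the structures alone? The forecaster reasoned that the acetyl group makes the dipole more reactive. It thought that the aryl alkyne is a moderately activated partner, and it reasoned that the fluorine changes the alkyne only slightly. On the reaction energy, the forecaster argued that two pi bonds are traded for two sigma bonds. It expected extra stabilisation from a product ring conjugated to both the acetyl group and the fluorophenyl ring.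

Now we need an energy, and with it a convention: what follows is electronic energy at ωB97M-V/def2-TZVP on geometries from B3LYP-D3(BJ)/def2-SVP in the gas phase wherever nothing else is named, with each barrier counted from the separated molecules. In that convention the calculation gives a barrier in electronic energy above the separated molecules at ωB97M-V/def2-TZVP//B3LYP-D3(BJ)/def2-SVP in the gas phase that comes to 10.9 kcal/mol. On the height of the saddle point, the blind forecast of 12.0 kcal/mol for the barrier in electronic energy above the separated molecules at ωB97M-V/def2-TZVP//B3LYP-D3(BJ)/def2-SVP in the gas phase was 1.1 kcal/mol too high, which counts as a hit. The blind forecast of -70.0 kcal/mol for the reaction energy in electronic energy between the separate, relaxed molecules of the two sides at ωB97M-V/def2-TZVP//B3LYP-D3(BJ)/def2-SVP in the gas phase was 19.5 kcal/mol too high.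

We now walk through the kinds of energy for this same saddle point. To begin, going from electronic energy to electronic energy with zero-point energy at B3LYP-D3(BJ)/def2-SVP in the gas phase moves the barrier, counted from the separated molecules, by 0.2 kcal/mol, which counts as about the same. The enthalpy of activation is the enthalpy of the transition state minus that of the starting molecules, thermal terms included. For this step, going from electronic energy to enthalpy at B3LYP-D3(BJ)/def2-SVP in the gas phase moves the barrier, counted from the separated molecules, by 0.2 kcal/mol, which counts as about the same. The free energy comes next, and we find a barrier in free energy (harmonic, 1 atm) above the separated molecules at ωB97M-V/def2-TZVP//B3LYP-D3(BJ)/def2-SVP in the gas phase that comes to 22.0 kcal/mol. Treating the low modes after Grimme leaves us with a barrier in free energy (low modes after Grimme, 1 atm) above the separated molecules at ωB97M-V/def2-TZVP//B3LYP-D3(BJ)/def2-SVP in the gas phase that comes to 23.7 kcal/mol. Changing the standard state as well, we write down a barrier in free energy (low modes after Grimme, 1 M) above the separated molecules at ωB97M-V/def2-TZVP//B3LYP-D3(BJ)/def2-SVP in the gas phase that comes to 21.8 kcal/mol.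

What remains is the level of theory, with the geometries left untouched: on the geometries optimised at B3LYP-D3(BJ)/def2-SVP, the saddle point's and those of the minima on both sides, the barrier in electronic energy above the separated molecules in the gas phase comes to 4.3 kcal/mol at B3LYP-D3(BJ)/def2-SVP, 6.3 kcal/mol at PBE0-D3(BJ)/def2-TZVP, 9.4 kcal/mol at ωB97X-D/def2-SVP and 10.9 kcal/mol at ωB97M-V/def2-TZVP. Against the geometry's own level, in electronic energy in the gas phase, the change from B3LYP-D3(BJ)/def2-SVP to PBE0-D3(BJ)/def2-TZVP//B3LYP-D3(BJ)/def2-SVP raises the barrier, counted from the separated molecules, by 2.0 kcal/mol. Likewise, in electronic energy in the gas phase, the change from B3LYP-D3(BJ)/def2-SVP to ωB97X-D/def2-SVP//B3LYP-D3(BJ)/def2-SVP raises the barrier, counted from the separated molecules, by 5.1 kcal/mol.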